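Each reacting carbon here sits next to a ring oxygen, and the step as drawn is `O=C1O[CH2:5][CH2:1][O:7]1>>O=C(O[CH3:5])[O+:7]=[CH-:1]`. The steps of its class are taken from two public data sets and computed anew: those in which the same pattern of bonds between the same elements forms, breaks and changes in order. The reactant is ethylene carbonate, `O=C1O[CH2:5][CH2:1][O:7]1`: a five-membered ring of three carbons and two oxygens. The carbonyl carbon holds its double-bonded oxygen outside the ring and is joined by single bonds to both ring oxygens. C1 and C5 form the two-carbon bridge between those oxygens. Both are methylene carbons. C1 bears O7, C5 and two hydrogens, one of them the named H1. C5 bears the other ring oxygen, C1 and two hydrogens of its own. O7 links C1 to the carbonyl carbon. Neither reacting carbon carries a substituent beyond these atoms. Two bonds break and one forms. C1-C5 breaks, and the ring opens. C1-H1 breaks, and C5-H1 forms in the same step. O7-C1 rises to a double bond. The product is `O=C(O[CH3:5])[O+:7]=[CH-:1]`, an open chain and an isomer of the reactant. C5 is now a methyl group, and O7 bears a formal plus charge. C1 keeps one hydrogen and bears a formal minus charge. At the saddle point of this step, three of the four named atoms form a ring, and a bond that changes lies outside it. Electronic energies in the gas phase, barriers from the minimum at the reactant end of the path; both levels on geometries from B3LYP-D3(BJ)/def2-SVP. At B3LYP/def2-SVP this step's barrier is 95.0 kcal/mol, at B3LYP-D3(BJ)/def2-SVP 94.7 kcal/mol: a move by -0.3 kcal/mol. Of its class 223 steps are computed alike: for them that move has a median of -0.3 kcal/mol, and eight of ten lie between -0.6 kcal/mol and +0.2 kcal/mol: this step lies inside that span. The class's median move, -0.3 kcal/mol, is small: what counts on a next step of this class computed alike is the allowance: the barrier at B3LYP/def2-SVP with the median added came within 0.5 kcal/mol of the barrier at B3LYP-D3(BJ)/def2-SVP in eight of ten or more of these steps. On this step itself 95.0 kcal/mol with the median added gives 94.7 kcal/mol, 0.0 kcal/mol from the 94.7 kcal/mol at B3LYP-D3(BJ)/def2-SVP: within that allowance; with nothing added the two barriers lie 0.3 kcal/mol apart; this step is itself among the 223 steps counted.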